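For `FC(F)[C:9]#[N+:5][S-:3].COC(=O)O[CH:8]=[C:1](C)C>>COC(=O)O[C@H:8]1[S:3][N:5]=[C:9](C(F)F)[C:1]1(C)C`, which bonds change, and how much does the barrier depend on the kind of calculation behind it?

The step drawn here, read from left to right, is a 1,3-dipolar cycloaddition of a nitrile sulfide to an alkene.

Two bonds have to be made: C9-C1 and S3-C8. No bond has to be broken outright. Two bonds change in order instead: C9-N5 is drawn as a triple bond in the nitrile sulfide and as a double bond in the product, and C1-C8 drops to a single bond.

Now the two molecules. The nitrile sulfide `FC(F)[C:9]#[N+:5][S-:3]` offers a chain of three atoms: C9, N5 and S3. C9 carries a difluoromethyl group, N5 bears the formal positive charge, and S3, at the far end of the chain, bears the formal negative charge and has no other substituent. The alkene `COC(=O)O[CH:8]=[C:1](C)C` has its double bond between C1 and C8. C8 carries one hydrogen and the oxygen of a methoxycarbonyloxy group; C1 carries two methyl groups and no hydrogen. The two alkene carbons are different, so the drawing has to say which end goes where: C9 pairs with C1, the carbon with the two methyl groups, and S3 pairs with C8, the carbon with the oxygen.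

What is new in `COC(=O)O[C@H:8]1[S:3][N:5]=[C:9](C(F)F)[C:1]1(C)C` is a five-membered ring of one sulfur, one nitrogen and three carbons, with the formal charges gone. C1 now bears four carbons. C8 bears hydrogen, oxygen, sulfur and carbon, and it is drawn as a stereocentre.

Geometries from B3LYP-D3(BJ)/def2-SVP; on them electronic energies in the gas phase, barriers from the complex of the two partners. The two molecules first bind to a complex that lies 5.0 kcal/mol below them at M06-2X/def2-TZVP; from the separated molecules the saddle point stands at 9.5 kcal/mol: the barriers here count from the complex, where the climb starts. Between M06-2X/def2-TZVP and ωB97M-V/def2-TZVP this step's barrier moves by -0.6 kcal/mol: from 14.5 kcal/mol to 13.9 kcal/mol. Eight of ten of the 667 steps of its class computed alike show a move between -1.5 kcal/mol and -0.3 kcal/mol, with a median of -0.9 kcal/mol: this step lies inside that span. A next step of this class computed alike: its barrier at M06-2X/def2-TZVP plus the class's median, give or take 0.6 kcal/mol, is what to expect at ωB97M-V/def2-TZVP: it held in eight of ten or more of these steps. For this step too the sum came within the allowance: 13.6 kcal/mol, 0.3 kcal/mol from its barrier at ωB97M-V/def2-TZVP; taken as it is, the barrier at M06-2X/def2-TZVP misses that at ωB97M-V/def2-TZVP by 0.6 kcal/mol; this step is itself among the 667 steps counted.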